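A: The forecaster saw the drawn structures, the list of bonds that change, and the question. It saw no number of the calculation. The step is `O[NH:6][NH:3][NH2:4]>>[H][H].[H]/[N:4]=[NH+:3]\[N-:6]O`.

B: Read the drawing for me.

A: The reactant `[NH2:4][NH:3][NH:6]O` is a chain of three nitrogens with a hydroxyl group at one end. N6 bears the hydroxyl group and H6. N3 is the middle nitrogen. N4 is the terminal nitrogen and bears H4. N6-H6 breaks, N4-H4 breaks, and H4-H6 forms. The products are `[H][H]` and `[H]/[N:4]=[NH+:3]\[N-:6]O`, drawn with a positive formal charge on N3 and a negative one on N6.

B: And the reacting atoms?

A: N4, H4, H6, N6 and N3 form a ring of five atoms at the transition state.

B: How did the forecaster get to a barrier from that?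

A: The forecaster reasoned that two strong bonds from nitrogen to hydrogen would have to give way while the bond between the hydrogens is only partly made. It expected the two hydrogens to come close before the chain could gain from its new double bond. The forecaster judged the ring of the reacting atoms to be an easier arrangement than a tighter ring would be. It thought that the charge-separated product should be within moderate reach, so it expected a costly step that would stop short of the extreme.

B: And the geometry?

A: The forecaster argued that the charge-separated product should lie above the reactant. From that it expected H4-H6 to be close to its final length at the saddle point. It expected N6-H6 to be stretched beyond an ordinary bond of its kind. Its guess for the position of the transition state was central.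

B: Then the calculated geometry. What are the distances in the ring?

A: The starting lengths are an N6-H6 distance of 1.02 Å at the reactant end of the path and an N4-H4 distance of 1.03 Å. The calculation gives 0.98 Å for H4-H6 and 1.52 Å for N6-H6 and 1.47 Å for N4-H4 at the transition state. The free hydrogen molecule ends with an H4-H6 distance of 0.76 Å at the product end of the path.

B: How far have the bonds changed there?

A: A convention comes with that question: by bond order is meant the Wiberg bond order in the IAO basis, by charge the IAO charge, at B3LYP-D3(BJ)/def2-SVP. The calculation finds that H4-H6 has made 51% of its change in bond order at the transition state, that N6-H6 has made 56% of its change in bond order, and that N4-H4 has made 55% of its change in bond order. Between the two breaking bonds, the bond order of N6-H6 at the transition state, 0.40, and that of N4-H4, 0.41, are about the same.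

B: Does the chain take part?

A: The calculation gives an N6-N3 bond order of 1.22 at the transition state and an N3-N4 bond order of 1.28. As for the course of events, along the path the bonds change in one stage, and the calculation gives a synchronicity of 0.97 at the transition state.

B: What about the charges on the two hydrogens?

A: At the start the calculation puts 0.24 e on H6 at the reactant end of the path and 0.22 e on H4. At the saddle point it puts 0.01 e on H6 at the transition state and 0.01 e on H4.

B: Now the energies. On what footing?

A: For all of them, barriers are counted from the minimum at the reactant end of the path; unless something else is named they are given in electronic energy, in the gas phase, at ωB97M-V/def2-TZVP//B3LYP-D3(BJ)/def2-SVP. The calculation gives a 60.7 kcal/mol barrier in electronic energy above the minimum at the reactant end of the path at ωB97M-V/def2-TZVP//B3LYP-D3(BJ)/def2-SVP in the gas phase.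

B: And the products?

A: The calculation gives a reaction energy of 32.0 kcal/mol in electronic energy between the minima at the two ends of the path at ωB97M-V/def2-TZVP//B3LYP-D3(BJ)/def2-SVP in the gas phase.

B: How does the barrier depend on the functional?

A: According to the calculations, the same saddle point gives a barrier in electronic energy above the minimum at the reactant end of the path in the gas phase of 51.5 kcal/mol at B3LYP-D3(BJ)/def2-SVP, 62.5 kcal/mol at M06-2X/def2-TZVP and 60.7 kcal/mol at ωB97M-V/def2-TZVP.

B: Then the verdicts, one guess at a time. The barrier?

A: On the barrier, the blind forecast of 48.0 kcal/mol for the barrier in electronic energy above the minimum at the reactant end of the path at ωB97M-V/def2-TZVP//B3LYP-D3(BJ)/def2-SVP in the gas phase came out 12.7 kcal/mol too low.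

B: The position of the saddle point?

A: On that, the blind forecast that the transition state would be central holds: the saddle point is central.

B: The new bond between the hydrogens?

A: For that distance, the blind forecast of 0.95 Å for H4-H6 at the transition state came out 0.03 Å too short, which counts as a hit.

B: And the breaking bond at N6?

A: There, the forecast of 1.35 Å for N6-H6 came out 0.17 Å too short.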